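In this case it helps to separate what was available from what was withheld. The forecaster could see the structures at both ends of the step, the bonds that change, the level of theory and the medium. What it could not see were the positions of the atoms at the saddle point, the extent of any bond change there, or the height of the step; no number of the calculation reached it. The reaction in front of it was `C[S@@+:5]([CH2:4][CH:8]=[CH2:1])[CH-:9]c1cccc(C#N)c1>>C[S:5][C@@H:9](c1cccc(C#N)c1)[CH2:1][CH:8]=[CH2:4]`.

The step drawn here, read from left to right, is a [2,3]-sigmatropic rearrangement of an allylic sulfonium or ammonium ylide.

The labels allow the structures to be read atom by atom. On the left, S5 carries a formal positive charge and bears three carbon groups: a methyl group, the allyl chain that begins at C4, and C9. C9 carries the formal negative charge and is bonded to a benzene ring, which holds a cyano group meta to C9. The allyl chain runs from C4 through C8 to the terminal carbon C1, with the double bond drawn between C8 and C1. On the right, S5 is neutral and holds the methyl group and C9. C1-C9 forms and C4-S5 breaks. C1-C8 drops to a single bond, and C8-C4 rises to a double bond. C4, a methylene carbon bonded to sulfur on the left, ends as the terminal methylene of that double bond, and C1 ends as a methylene carbon bonded to C9.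

The forecaster reasoned that C9 would attack C1 as the bond from C4 to S5 let go. It reasoned that the charge separation of the ylide would collapse on the way to a neutral sulfide. The forecaster judged that a neutral product with a strong new carbon-carbon bond should make the step strongly downhill. From this the forecaster concluded that the transition state should resemble the reactant and be early. One would then expect C1-C9 to be still long at that point, and C4-S5 should be only modestly stretched from its normal length. The forecaster thought that the aryl ring with its cyano group would spread the negative charge on C9 and make the ylide more stable. That extra stability was expected to raise the barrier above that of an unstabilized ylide. The forecaster also reasoned that the allylic bond to sulfur should weaken easily. It concluded that a stabilized aryl ylide in the gas phase should need a somewhat greater climb.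

The lengths are the quantities closest to the drawn structures, and they come first. For the new bond the calculation gives C1-C9 at 1.55 Å at the product end of the path and C1-C9 at 2.94 Å at the transition state. The forecast of 2.35 Å for C1-C9 is 0.59 Å shorter than the calculated value. For the bond to sulfur the optimised path has C4-S5 at 1.96 Å at the reactant end of the path and C4-S5 at 2.24 Å at the transition state. The forecast of 2.30 Å for C4-S5 is 0.06 Å longer than the calculated value and counts as a hit.

A length says where two atoms stand, and a bond order says how much bond is present between them. Bonding is the next matter, and charges are IAO charges and bond orders are Wiberg bond orders in the IAO basis, at B3LYP-D3(BJ)/def2-SVP. The two bonds drawn as forming and breaking stand at a C1-C9 bond order of 0.12 at the transition state and a C4-S5 bond order of 0.46. Along the allyl chain the computed structure has a C8-C4 bond order of 1.24 and a C1-C8 bond order of 1.76. The ylide link carries a charge of 0.71 e on S5 at the reactant end of the path and a charge of -0.56 e on C9. The same two atoms show a charge of 0.57 e on S5 at the transition state and a charge of -0.46 e on C9.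

How far along the path does the saddle point lie? Bond by bond, C1-C9 has made 10% of its change in bond order, and C4-S5 has made 35% of its change in bond order. The two forming and breaking bonds have made 23% of their change in bond order on average, and the calculation reports a synchronicity of 0.43 at the transition state. C4-S5 is further along than C1-C9 at the transition state. The blind forecast that the transition state would be early holds: the saddle point is early.

The energies remain. Here the level is ωB97M-V/def2-TZVP//B3LYP-D3(BJ)/def2-SVP in the gas phase, energies are told in electronic energy and a barrier is measured from the reactant at its lowest located minimum, save where something else is named. The overall change comes out as a -47.4 kcal/mol reaction energy in electronic energy between the reactant and the product, each at its lowest located minimum at ωB97M-V/def2-TZVP//B3LYP-D3(BJ)/def2-SVP in the gas phase. Turning to the height of the step, keeping the structures of the saddle point and of the minima on both sides as B3LYP-D3(BJ)/def2-SVP gave them, the barrier in electronic energy above the reactant at its lowest located minimum in the gas phase is 1.4 kcal/mol at B3LYP-D3(BJ)/def2-SVP, 5.4 kcal/mol at PBE0-D3(BJ)/def2-TZVP, 5.7 kcal/mol at ωB97X-D/6-311+G(d,p), 5.5 kcal/mol at ωB97X-D/def2-SVP and 7.7 kcal/mol at ωB97M-V/def2-TZVP. The blind forecast of 13.0 kcal/mol for the barrier in electronic energy above the reactant at its lowest located minimum at ωB97M-V/def2-TZVP//B3LYP-D3(BJ)/def2-SVP in the gas phase lies 5.3 kcal/mol over the calculated value.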